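`C[C:6](C)=[CH2:4].N#C[CH:3](N)[NH2:8]`

On seeing the structures, the forecaster thought of a double hydrogen transfer from one molecule to the two ends of a carbon-carbon double bond. The forecaster reasoned that H3 would be hydride-like, since the amino lone pairs should push electron density onto C3. It reasoned that H8 would be the proton-like hydrogen. The forecaster expected H8 to go to the terminal carbon C4, and it expected the positive character left on C6 to be steadied by the two methyl groups. Such a polarised array should, in the forecaster's view, bring the barrier down relative to a nonpolar double transfer. The forecaster argued that two bonds to hydrogen and the alkene pi bond would still have to give way in one cyclic array, so that the barrier should stay clear of the easy range. For the transfer from nitrogen to carbon the forecaster expected a stretched H8-N8 and a C4-H8 contact still beyond bonding length. The forecaster judged that reactant-like and product-like bond orders would be balanced, so the saddle point should be central.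

What has to be known before any number is asked for? The names come at the start: partner A is `N#C[CH:3](N)[NH2:8]`, which bears H3, C3, N8 and H8, and partner B is `[CH2:4]=[C:6](C)C`, which bears C4 and C6. The drawn structures then fix the bookkeeping. C6-H3 forms and C4-H8 forms; H3-C3 breaks and H8-N8 breaks. The reacting atoms close a ring of six atoms at the transition state. The products are `[H]/N=C(/N)C#N` and `CC(C)C`.

Is the stationary point a proper saddle point? The optimised structure has a single imaginary frequency of 1056i cm-1, and the path runs in one stage.

How long is the carbon-hydrogen contact at the terminal carbon? In the calculation the saddle point shows C4-H8 at 1.55 Å at the transition state, set against C4-H8 at 1.10 Å at the product end of the path. On this length, the blind forecast of 1.45 Å for C4-H8 at the transition state is 0.10 Å shorter than the calculated value and counts as a hit.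

How far has the hydrogen left nitrogen? The bond starts as H8-N8 at 1.02 Å at the reactant end of the path, and the computed saddle point has H8-N8 at 1.16 Å at the transition state. The forecast of 1.25 Å for H8-N8 is 0.09 Å longer than the calculated value and counts as a hit.

What of the other hydrogen? The same geometry holds C6-H3 at 1.27 Å and H3-C3 at 1.48 Å.

Lengths alone do not tell how much bonding has changed, and a measure of bonding is needed: bond orders are Wiberg bond orders in the IAO basis and charges are IAO charges, at B3LYP-D3(BJ)/def2-SVP. By that measure, C6-H3 has covered 59% of the way to its product bond order at the transition state, and H3-C3 has covered 62% of the way to its product bond order. For the hydrogen on nitrogen, H8-N8 has covered 32% of the way to its product bond order, and C4-H8 has covered 31% of the way to its product bond order. Over the whole ring, the four forming and breaking bonds have made 46% of their change in bond order on average. As to where the saddle point lies on the path, the blind forecast that the transition state would be central holds: the saddle point is central.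

What does it cost to reach this geometry? A convention must be fixed before an energy can be read: what follows is electronic energy at ωB97M-V/def2-TZVP on geometries from B3LYP-D3(BJ)/def2-SVP in the gas phase wherever nothing else is named, with each barrier counted from the complex of the two partners. The end points of the path are linked by a reaction energy of -11.0 kcal/mol in electronic energy between the minima at the two ends of the path at ωB97M-V/def2-TZVP//B3LYP-D3(BJ)/def2-SVP in the gas phase. Which molecule pays for the deformation? The analysis of the two fragments says that the electronic distortion energy of partner A at B3LYP-D3(BJ)/def2-SVP in the gas phase, 46.5 kcal/mol, is larger than that of partner B, 18.2 kcal/mol. Against these stands an electronic interaction energy of -34.9 kcal/mol between the two distorted partners at the transition state at B3LYP-D3(BJ)/def2-SVP in the gas phase. The calculation also gives a barrier in electronic energy above the separated molecules at B3LYP-D3(BJ)/def2-SVP in the gas phase that comes to 29.9 kcal/mol. The climb comes out as a barrier in electronic energy above the complex of the two partners at ωB97M-V/def2-TZVP//B3LYP-D3(BJ)/def2-SVP in the gas phase that comes to 48.4 kcal/mol. For this height, the blind forecast of 30.0 kcal/mol for the barrier in electronic energy above the complex of the two partners at ωB97M-V/def2-TZVP//B3LYP-D3(BJ)/def2-SVP in the gas phase lies 18.4 kcal/mol under the calculated value.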